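I start from the drawing: `[CH2:3]=[S+:1][O-:8].C[C:4](C)=[CH:6]c1ccncc1>>C[C:4]1(C)[CH2:3][S:1][O:8][C@@H:6]1c1ccncc1`.

On the left stands a chain of three atoms. C3 is a bare methylene end, double-bonded to S1. S1 carries the positive charge. O8 sits on S1 and carries the negative charge. The partner has a double bond between C4 and C6. C4 bears two methyl groups. C6 bears one hydrogen and a pyridine ring, joined through the ring carbon opposite the nitrogen.

Now the right side. C3 is bonded to C4, and O8 is bonded to C6. The product ring has five atoms: C4, C3, S1, O8 and C6. Two new bonds form, C3-C4 and O8-C6. C3-S1 drops to a single bond, and C4-C6 drops to a single bond as well. The formal charges on S1 and O8 are gone in the product. C4 ends with four carbon neighbours, and C6 is a stereocentre as drawn. That settles the atoms, and I move on.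

As drawn, from left to right, this step is a 1,3-dipolar cycloaddition of a sulfine (a thiocarbonyl oxide) to an alkene.

Three questions stay open for me. How high is the saddle point between these two ends? How much does that number move when I keep one geometry and change the level of theory? Where does the step land?

I need a convention before I quote any energy. The level is ωB97M-V/def2-TZVP//B3LYP-D3(BJ)/def2-SVP in the gas phase and the energies are given in electronic energy, unless something else is named; a barrier is counted from the separated molecules.

I take the height of the saddle point now. The calculation has a barrier in electronic energy above the separated molecules at ωB97M-V/def2-TZVP//B3LYP-D3(BJ)/def2-SVP in the gas phase that comes to 23.2 kcal/mol.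

Next I hold the structures still and change the level. The barrier in electronic energy above the separated molecules in the gas phase, always with the saddle point and the minima on both sides as optimised at B3LYP-D3(BJ)/def2-SVP, comes to 11.2 kcal/mol at B3LYP-D3(BJ)/def2-SVP, 21.7 kcal/mol at B3LYP/6-31G(d), 18.9 kcal/mol at ωB97X-D/6-311+G(d,p), 24.9 kcal/mol at ωB97X-D/def2-TZVP and 23.2 kcal/mol at ωB97M-V/def2-TZVP.

I want each of these against the geometry's own level, and I go through them one at a time. Going from B3LYP-D3(BJ)/def2-SVP to B3LYP/6-31G(d)//B3LYP-D3(BJ)/def2-SVP, in electronic energy in the gas phase, raises the barrier, counted from the separated molecules, by 10.6 kcal/mol. I write down the next one: going from B3LYP-D3(BJ)/def2-SVP to ωB97X-D/6-311+G(d,p)//B3LYP-D3(BJ)/def2-SVP, in electronic energy in the gas phase, raises the barrier, counted from the separated molecules, by 7.8 kcal/mol. Then the third: going from B3LYP-D3(BJ)/def2-SVP to ωB97X-D/def2-TZVP//B3LYP-D3(BJ)/def2-SVP, in electronic energy in the gas phase, raises the barrier, counted from the separated molecules, by 13.8 kcal/mol.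

That leaves the other end of the path, the closed ring itself.

The step has a reaction energy of -31.0 kcal/mol in electronic energy between the minima at the two ends of the path at ωB97M-V/def2-TZVP//B3LYP-D3(BJ)/def2-SVP in the gas phase.

The step shows a reaction energy of -35.5 kcal/mol in electronic energy between the minima at the two ends of the path at B3LYP-D3(BJ)/def2-SVP in the gas phase.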